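Bonds to make and break, by atom label, come off this drawing: `C/[N:4]=[N+:9](\C)[N-:5]c1ccccc1Cl.[CH:7]#[CH:6]>>C[N:4]1[N:9](C)[N:5](c2ccccc2Cl)[CH:6]=[CH:7]1`. As drawn, from left to right, this step is a 1,3-dipolar cycloaddition of an azimine to an alkyne. Two bonds form: N4-C7 and N5-C6. N4-N9 drops to a single bond. C7-C6 is a triple bond in the drawn alkyne and a double bond in the drawn product. Nothing is drawn as breaking outright: every atom of both molecules ends up in the product.

The azimine `C/[N:4]=[N+:9](\C)[N-:5]c1ccccc1Cl` is a chain of three nitrogens, N4, N9 and N5. N4 stands at one end of the chain; it carries a methyl group and is double-bonded to N9. N9 is the middle atom; it carries the second methyl group and the formal positive charge. N5 stands at the other end, with the formal negative charge and an aryl group: a benzene ring with a chlorine on the carbon next to the one attached to N5.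

The partner `[CH:7]#[CH:6]` is ethyne. C6 and C7 each carry one hydrogen and no other group. N4 pairs with C7, N5 with C6. At the saddle point the reacting atoms N4, N9, N5, C6 and C7 form a ring of five atoms.

The product `C[N:4]1[CH:7]=[CH:6][N:5](c2ccccc2Cl)[N:9]1C` has a new ring through those same atoms and no formal charges. N4 now bears its methyl group, N9 and C7; N5 bears its aryl group, N9 and C6; N9 has three single bonds; C6 and C7 each keep their hydrogen.

Electronic energies in the gas phase, barriers from the separated molecules; both levels on geometries from B3LYP-D3(BJ)/def2-SVP. At M06-2X/def2-TZVP this step's barrier is 21.8 kcal/mol, at ωB97M-V/def2-TZVP 21.0 kcal/mol: a move by -0.8 kcal/mol. That move has a median of -0.9 kcal/mol in its class (255 steps computed alike) and runs from -1.7 kcal/mol to -0.2 kcal/mol in eight of ten: this step lies inside that span. For a next step of this class computed alike: add the class's median to the barrier at M06-2X/def2-TZVP and allow for 0.8 kcal/mol: so near the sum came to the barrier at ωB97M-V/def2-TZVP in eight of ten or more of these steps. Tried on this step: 20.9 kcal/mol expected, 21.0 kcal/mol found at ωB97M-V/def2-TZVP: off by 0.1 kcal/mol, inside the allowance.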